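I start with the drawing: `FC(F)[CH2:9][OH:3].COc1cccc([C:2](C(F)(F)F)=[O:1])c1>>FC(F)[CH:9]=[O:3].COc1cccc([C@@H:2](C(F)(F)F)[OH:1])c1`. C9 carries a difluoromethyl group, O3 and H9, and O3 carries H3. C2 carries a trifluoromethyl group and a benzene ring with a methoxy group on it, and C2 is double-bonded to O1. That settles the groups next to the reacting atoms.

Now the bonds. H9-C9 breaks and H9-C2 forms. O3-H3 breaks and H3-O1 forms. So two bonds form and two break. C9-O3 rises to a double bond. C2-O1 drops to a single bond.

As drawn, from left to right, this step is an uncatalysed transfer of two hydrogens from an alcohol to a carbonyl group.

I take the structures as they were found. The saddle point and the minima on both sides were optimised at B3LYP-D3(BJ)/def2-SVP, in gas phase. Every other level is a single point on those geometries. I have three questions. How high is the saddle point at its own level? What does each of the other levels give for it? How far does each of those levels stand from the geometry's own?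

I fix the terms now: unless something else is named, an energy here is an electronic energy at B3LYP-D3(BJ)/def2-SVP in the gas phase and a barrier is counted from the separated molecules.

I begin at the geometry's own level, where the calculation finds a 22.4 kcal/mol barrier in electronic energy above the separated molecules at B3LYP-D3(BJ)/def2-SVP in the gas phase. I move to the next name on my list, and these structures yield a 29.8 kcal/mol barrier in electronic energy above the separated molecules at M06-2X/6-31G(d)//B3LYP-D3(BJ)/def2-SVP in the gas phase. I turn to the remaining basis set, and there the calculation arrives at a 32.6 kcal/mol barrier in electronic energy above the separated molecules at M06-2X/def2-TZVP//B3LYP-D3(BJ)/def2-SVP in the gas phase.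

Now the two sides as relaxed molecules. I write down a reaction energy of 7.3 kcal/mol in electronic energy between the separate, relaxed molecules of the two sides at B3LYP-D3(BJ)/def2-SVP in the gas phase. Next comes a reaction energy of 7.2 kcal/mol in electronic energy between the separate, relaxed molecules of the two sides at M06-2X/6-31G(d)//B3LYP-D3(BJ)/def2-SVP in the gas phase. The last entry is a reaction energy of 5.9 kcal/mol in electronic energy between the separate, relaxed molecules of the two sides at M06-2X/def2-TZVP//B3LYP-D3(BJ)/def2-SVP in the gas phase.

Back to the saddle point, and to my third question. I take the levels in the same order.

Going from B3LYP-D3(BJ)/def2-SVP to M06-2X/6-31G(d)//B3LYP-D3(BJ)/def2-SVP, in electronic energy in the gas phase, raises the barrier, counted from the separated molecules, by 7.4 kcal/mol.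

Going from B3LYP-D3(BJ)/def2-SVP to M06-2X/def2-TZVP//B3LYP-D3(BJ)/def2-SVP, in electronic energy in the gas phase, raises the barrier, counted from the separated molecules, by 10.2 kcal/mol.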